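Notes for later: one step, one saddle point. The step as drawn: `CC(C)/[CH:5]=[CH:8]/[N+](=O)[O-].FC(F)(F)[C:2](=[O:1])[O:10][OH:7]>>CC(C)[C@@H:5]1[C@@H:8]([N+](=O)[O-])[O:7]1.FC(F)(F)[C:2]([OH:1])=[O:10]`. On the alkene, C5 carries the isopropyl group and C8 carries the nitro group, and each of these two carbons also holds one hydrogen. The other molecule has a trifluoromethyl group on C2, and C2 also holds the carbonyl oxygen O1 and the peroxy chain through O10 to O7, with H7 at its end. On the right of the arrow, O7 is bonded to both C5 and C8, so a three-membered ring with one oxygen has closed, and the nitro group still stands on C8. The former H7 is now bonded to O1. Three bonds form: C5-O7, C8-O7 and H7-O1. Two bonds break: O7-H7 and O7-O10. C5-C8 drops to a single bond. C2-O1 drops to a single bond, and O10-C2 rises to a double bond. As drawn, from left to right, this step is an epoxidation of an alkene by a peracid (the Prilezhaev reaction).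

The saddle point and the minima on both sides were optimised at B3LYP-D3(BJ)/def2-SVP. Every other level here is a single point on those geometries. Two things are open. How high is the barrier of this step, and how far does that number differ from level to level? And what does the energy of the whole step come to at each level? The drawing alone leaves both open. For the numbers below, barriers are counted from the separated molecules; unless something else is named they are given in electronic energy, in the gas phase, at B3LYP-D3(BJ)/def2-SVP.

Shifts come before any barrier, one functional after another, one basis set after another. Opening with one functional, from B3LYP-D3(BJ)/def2-SVP to M06-2X/6-311+G(d,p)//B3LYP-D3(BJ)/def2-SVP the barrier, counted from the separated molecules, rises by 13.8 kcal/mol; both barriers are in electronic energy in the gas phase. Same functional, next basis set: from B3LYP-D3(BJ)/def2-SVP to M06-2X/def2-TZVP//B3LYP-D3(BJ)/def2-SVP the barrier, counted from the separated molecules, rises by 16.8 kcal/mol; both barriers are in electronic energy in the gas phase. Now a new functional: from B3LYP-D3(BJ)/def2-SVP to ωB97X-D/6-311+G(d,p)//B3LYP-D3(BJ)/def2-SVP the barrier, counted from the separated molecules, rises by 9.2 kcal/mol; both barriers are in electronic energy in the gas phase. Same functional, next basis set: from B3LYP-D3(BJ)/def2-SVP to ωB97X-D/def2-TZVP//B3LYP-D3(BJ)/def2-SVP the barrier, counted from the separated molecules, rises by 12.8 kcal/mol; both barriers are in electronic energy in the gas phase. The remaining functional comes with one basis set: from B3LYP-D3(BJ)/def2-SVP to PBE0-D3(BJ)/def2-TZVP//B3LYP-D3(BJ)/def2-SVP the barrier, counted from the separated molecules, rises by 6.2 kcal/mol; both barriers are in electronic energy in the gas phase.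

Now the barriers themselves, in the same order. The starting number for this saddle point is a barrier of 11.0 kcal/mol at B3LYP-D3(BJ)/def2-SVP in the gas phase, in electronic energy, above the separated molecules. The first single point gives a barrier of 24.8 kcal/mol at M06-2X/6-311+G(d,p)//B3LYP-D3(BJ)/def2-SVP in the gas phase, in electronic energy, above the separated molecules. Its neighbour in the sequence gives a barrier of 27.8 kcal/mol at M06-2X/def2-TZVP//B3LYP-D3(BJ)/def2-SVP in the gas phase, in electronic energy, above the separated molecules. Next comes a barrier of 20.2 kcal/mol at ωB97X-D/6-311+G(d,p)//B3LYP-D3(BJ)/def2-SVP in the gas phase, in electronic energy, above the separated molecules. Beside it stands a barrier of 23.8 kcal/mol at ωB97X-D/def2-TZVP//B3LYP-D3(BJ)/def2-SVP in the gas phase, in electronic energy, above the separated molecules. The round closes with a barrier of 17.2 kcal/mol at PBE0-D3(BJ)/def2-TZVP//B3LYP-D3(BJ)/def2-SVP in the gas phase, in electronic energy, above the separated molecules.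

Now the energy of the whole step, level by level in that same order. The drawn step starts out with a -51.7 kcal/mol reaction energy at B3LYP-D3(BJ)/def2-SVP in the gas phase, in electronic energy, between the separate, relaxed molecules of the two sides. The first single point gives a -58.6 kcal/mol reaction energy at M06-2X/6-311+G(d,p)//B3LYP-D3(BJ)/def2-SVP in the gas phase, in electronic energy, between the separate, relaxed molecules of the two sides. Its neighbour gives a -56.5 kcal/mol reaction energy at M06-2X/def2-TZVP//B3LYP-D3(BJ)/def2-SVP in the gas phase, in electronic energy, between the separate, relaxed molecules of the two sides. Next comes a -56.1 kcal/mol reaction energy at ωB97X-D/6-311+G(d,p)//B3LYP-D3(BJ)/def2-SVP in the gas phase, in electronic energy, between the separate, relaxed molecules of the two sides. Beside it stands a -54.3 kcal/mol reaction energy at ωB97X-D/def2-TZVP//B3LYP-D3(BJ)/def2-SVP in the gas phase, in electronic energy, between the separate, relaxed molecules of the two sides. The round closes with a -53.8 kcal/mol reaction energy at PBE0-D3(BJ)/def2-TZVP//B3LYP-D3(BJ)/def2-SVP in the gas phase, in electronic energy, between the separate, relaxed molecules of the two sides.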